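`N#Cc1ccc(-c2cn[c:3]([N:8]=[N+:6]=[N-:7])[n:4]c2)cc1`

Look first at what sits where. C3 is a ring carbon that carries the azide group through N8, and N4 is one of its ring neighbours. The other neighbour of C3 is a second ring nitrogen. Across the ring from C3 stands the carbon that bears a phenyl ring, and that phenyl ring has a cyano group at its far end. Here is the step: `N#Cc1ccc(-c2cn[c:3]([N:8]=[N+:6]=[N-:7])[n:4]c2)cc1>>N#Cc1ccc(-c2cn[c:3]3[n:8][n:6][n:7][n:4]3c2)cc1`.

The step drawn here, read from left to right, is an azide-tetrazole ring closure.

Which bond do you have to make? N7, the end of the azide, reaches N4, and the new bond N4-N7 closes a ring. The product as drawn has a five-membered ring of four nitrogens and one carbon, fused to the six-membered ring.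

What could you say from the drawing alone? The forecaster reasoned that the barrier would depend on the cost of bending the azide and on how nucleophilic N4 was. It reasoned that the cyano-bearing aryl group would draw electron density from the ring and make the lone pair on N4 less available. The forecaster expected that to raise the barrier somewhat. The forecaster argued that the new bond and a more delocalized ring would outweigh the weakened azide. The closed form should lie somewhat below the azide.

How high is the climb, then? For everything that follows, energies are given in electronic energy at ωB97M-V/def2-TZVP//B3LYP-D3(BJ)/def2-SVP in the gas phase, unless something else is named, and a barrier is counted from the reactant at its lowest located minimum. The closure faces a 24.4 kcal/mol barrier in electronic energy above the reactant at its lowest located minimum at ωB97M-V/def2-TZVP//B3LYP-D3(BJ)/def2-SVP in the gas phase. The blind forecast of 24.0 kcal/mol for the barrier in electronic energy above the reactant at its lowest located minimum at ωB97M-V/def2-TZVP//B3LYP-D3(BJ)/def2-SVP in the gas phase was 0.4 kcal/mol too low, which counts as a hit.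

What happens when you change the method? Keeping the structures of the saddle point and of the minima on both sides as B3LYP-D3(BJ)/def2-SVP gave them, the barrier in electronic energy above the reactant at its lowest located minimum in the gas phase is 25.3 kcal/mol at B3LYP-D3(BJ)/def2-SVP, 22.3 kcal/mol at B3LYP-D3(BJ)/6-31G(d), 24.4 kcal/mol at PBE0-D3(BJ)/def2-TZVP and 24.4 kcal/mol at ωB97M-V/def2-TZVP. Now set two of these beside the level that made the geometries. Going from B3LYP-D3(BJ)/def2-SVP to B3LYP-D3(BJ)/6-31G(d)//B3LYP-D3(BJ)/def2-SVP, in electronic energy in the gas phase, lowers the barrier, counted from the reactant at its lowest located minimum, by 2.9 kcal/mol. The next comparison uses the same structures: going from B3LYP-D3(BJ)/def2-SVP to PBE0-D3(BJ)/def2-TZVP//B3LYP-D3(BJ)/def2-SVP, in electronic energy in the gas phase, moves the barrier, counted from the reactant at its lowest located minimum, by 0.9 kcal/mol, which counts as about the same.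

And where does the step lead? The closure ends with a reaction energy of 1.9 kcal/mol in electronic energy between the minima at the two ends of the path at ωB97M-V/def2-TZVP//B3LYP-D3(BJ)/def2-SVP in the gas phase. The calculation also finds a reaction energy of 1.9 kcal/mol in electronic energy between the separate, relaxed molecules of the two sides at ωB97M-V/def2-TZVP//B3LYP-D3(BJ)/def2-SVP in the gas phase. The step shows a reaction energy of 7.2 kcal/mol in electronic energy between the minima at the two ends of the path at B3LYP-D3(BJ)/def2-SVP in the gas phase. The blind forecast of -3.0 kcal/mol for the reaction energy in electronic energy between the separate, relaxed molecules of the two sides at ωB97M-V/def2-TZVP//B3LYP-D3(BJ)/def2-SVP in the gas phase was 4.9 kcal/mol too low.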